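Start with what is drawn, before any number. One molecule is the diene `C1CC12[CH:9]=[CH:1][CH:4]=[CH:8]2`, a five-membered ring holding two double bonds, C9-C1 and C4-C8. Which groups sit next to the reacting atoms? C9 and C8 are both joined to the same ring carbon, and that carbon also belongs to a three-membered ring. The other molecule is the aldehyde `c1coc(C[CH:6]=[O:2])n1`, with its carbonyl C6-O2. C6 carries one hydrogen and a methylene, and the methylene links it to an oxazole ring.

Now put the two together: `C1CC12[CH:9]=[CH:1][CH:4]=[CH:8]2.c1coc(C[CH:6]=[O:2])n1>>c1coc(C[C@@H:6]2[C@H:9]3C4(CC4)[C@H:8]([CH:4]=[CH:1]3)[O:2]2)n1`. You can read the change off the drawing. Two bonds form, C9-C6 and C8-O2. C6-O2 drops to a single bond, C9-C1 and C4-C8 each drop to a single bond, and C1-C4 rises to a double bond. At the transition state the reacting atoms form a ring of six atoms.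

So where is the fork? Both paths make these same bonds and go by different names. One is endo and ends in `C1=C[C@H]2[C@@H](Cc3ncco3)O[C@@H]1C21CC1`, and the other is exo and ends in `C1=C[C@H]2O[C@H](Cc3ncco3)[C@@H]1C21CC1`.

What would you expect from the structures alone? The forecaster reasoned that a saturated methylene on C6 should give the endo path no special help. It reasoned, mistakenly, that the group on C6 would meet the three-membered ring on the endo path, and that the exo path would keep it clear of that ring; in fact the group points towards that ring on the exo path and away from it on the endo path. The forecaster expected that the exo path would have the lower barrier. It thought that the flexible methylene link should limit the gap.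

Here the level is ωB97M-V/def2-TZVP//B3LYP-D3(BJ)/def2-SVP in the gas phase, energies are told in electronic energy and a barrier is measured from the separated molecules, save where something else is named. On the order of the two barriers in the calculation: the blind forecast that the exo path would have the lower barrier does not hold: the barrier in electronic energy above the separated molecules at ωB97M-V/def2-TZVP//B3LYP-D3(BJ)/def2-SVP in the gas phase on the endo path, 18.7 kcal/mol, is lower than that on the exo path, 20.8 kcal/mol. The blind forecast of 1.5 kcal/mol for the gap by which the exo path would lie below the other, both barriers taken in electronic energy above the separated molecules at ωB97M-V/def2-TZVP//B3LYP-D3(BJ)/def2-SVP in the gas phase, came out 3.6 kcal/mol too large.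

What does the calculation give for the gap itself? The barrier in electronic energy above the separated molecules at ωB97M-V/def2-TZVP//B3LYP-D3(BJ)/def2-SVP in the gas phase of the endo path lies 2.1 kcal/mol below that of the exo path. The endo path is favoured over the exo path, of the paths computed.

What sets the two transition states apart? Look at the bonds being made. Bond orders are Wiberg bond orders in the IAO basis and charges are IAO charges, at B3LYP-D3(BJ)/def2-SVP. Where along the path do the two saddle points stand? The transition state is central in both paths. Take the exo path now: C9-C6 is further along than C8-O2 at the exo transition state. Turn to the other path: at the endo transition state, C9-C6 is further along than C8-O2. Now compare the two paths directly: the two paths are about the same in the share of its change in bond order that C9-C6 has made, the share of its change in bond order that C8-O2 has made, the charge on C9, the charge on C8, the charge on C6 and the charge on O2, all at the transition state.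

And the products? The reaction energy in electronic energy between the separate, relaxed molecules of the two sides at ωB97M-V/def2-TZVP//B3LYP-D3(BJ)/def2-SVP in the gas phase on the exo path, -10.3 kcal/mol, and that on the endo path, -10.6 kcal/mol, are about the same. Last, the method behind the geometries: the barrier in electronic energy above the separated molecules at B3LYP-D3(BJ)/def2-SVP in the gas phase on the exo path, 17.0 kcal/mol, is higher than that on the endo path, 15.3 kcal/mol.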